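`CC[C:5]#[N+:6][CH2-:7].C=CC[CH:8]=[CH2:1]`

C5-C8 and C7-C1 are the bonds to look for in this drawing: `CC[C:5]#[N+:6][CH2-:7].C=CC[CH:8]=[CH2:1]>>C=CC[C@@H:8]1[C:5](CC)=[N:6][CH2:7][CH2:1]1`. As drawn, from left to right, this step is a 1,3-dipolar cycloaddition of a nitrile ylide to an alkene. The nitrile ylide is a three-atom chain of C5, N6 and C7. C5 carries an ethyl group and is triple-bonded to N6, which has the formal positive charge; C7 is a methylene carbon with the formal negative charge. The alkene partner is a five-carbon chain with a double bond at each end and one methylene group between them. Its C8-C1 double bond is the one that reacts: C1 is the end methylene carbon, and C8 carries one hydrogen and an allyl group. C5-C8 and C7-C1 form, and C8-C1 drops to a single bond. Between C5 and N6 the drawing goes from a triple to a double bond, and the formal charges are gone. The product is a ring of five atoms, C8, C5, N6, C7 and C1, with the ethyl group on C5, and C8 is drawn as a stereocentre of one configuration. The zero of every barrier is the separated molecules; nothing was optimised in a solvent model: the gas-phase geometries are kept, and the energy in such a model is computed on them as they are; the barriers told here are electronic energies, all at B3LYP-D3(BJ)/def2-SVP. For this step a barrier of 2.5 kcal/mol in the gas phase stands beside one of 3.4 kcal/mol in a conductor-like polarizable continuum model of toluene; the shift with the change of medium is +0.9 kcal/mol. Among the steps counted for the class, 166 in all, the median of the shifts is +1.0 kcal/mol, and +0.5 kcal/mol to +1.5 kcal/mol is the span of eight in ten; this step is one of the counted; it lies within that span. Where a further step of this class comes in, add 1.0 kcal/mol to the value in the gas phase, and the result estimates that step's barrier in the conductor-like model of toluene; the margin on that is 0.5 kcal/mol (so far does the span reach from its median); that margin is on the change of medium alone. This step's barrier by the rule is 2.5 kcal/mol plus 1.0 kcal/mol, which is 3.5 kcal/mol; the barrier computed in the conductor-like model of toluene is 3.4 kcal/mol; the gap, 0.1 kcal/mol, lies inside the margin; had nothing been added, 0.9 kcal/mol would lie between the two.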